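`C[C:7]1=[CH:4][C:1](=O)[C@:3]1(C)c1ccoc1`

C3, a quaternary carbon, carries a methyl group and a furan ring, and the furan is bound through a ring carbon that is not adjacent to its oxygen. The two remaining bonds of C3 run to the carbonyl carbon C1 and to C7. C7 bears the second methyl group and is doubly bonded to C4, which bears one hydrogen and links C7 to C1. The reactant, `C[C:7]1=[CH:4][C:1](=O)[C@:3]1(C)c1ccoc1`, is therefore a four-membered all-carbon ring that contains a ketone and one carbon-carbon double bond. As drawn, C3 is its one stereogenic centre.

The whole change is written as `C[C:7]1=[CH:4][C:1](=O)[C@:3]1(C)c1ccoc1>>C/[C:7]([CH:4]=[C:1]=O)=[C:3](/C)c1ccoc1`. C1-C3 breaks, and the ring opens at the bond between the carbonyl carbon and the quaternary carbon. In the same step, C1-C4 rises to a double bond, C7-C3 rises to a double bond, and C4-C7 drops to a single bond.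

The product, `C/[C:7]([CH:4]=[C:1]=O)=[C:3](/C)c1ccoc1`, is an open chain with no ring other than the furan. At one end of the chain, C1 stands between C4 and the oxygen, with cumulated double bonds running from C4 through C1 to that oxygen. C4 still bears its hydrogen and is joined to C7 by a single bond. C7 still bears its methyl group. C3 still bears its methyl group and the furan ring, which is drawn unchanged, but C3 is now a doubly bonded carbon and no longer a stereogenic centre. The stereogenic unit of the product is the C7-C3 double bond. As drawn, the two methyl groups stand on opposite sides of it, so the furan ring shares a side with the methyl group on C7, and C4 shares a side with the methyl group on C3.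

As drawn, this reaction is an electrocyclic ring opening of a cyclobutenone to a vinylketene; a card of that class is counted over 59 such reactions that we have computed ourselves, each with a path that joins its two ends; all of them are computed here along the path that forms the new stereogenic double bond in the (E) form, and have an aryl or hetaryl group as their varied group. At ωB97M-V/def2-TZVP//B3LYP-D3(BJ)/def2-SVP in the gas phase, all energies are electronic; a barrier counts from the minimum at the reactant end of the path. From 24.1 kcal/mol to 37.2 kcal/mol run the middle eight tenths of the card's barriers; the median of all is 29.2 kcal/mol. How far such an estimate carries, the members show: left out in turn and given the median of the others, they are missed by 4.5 kcal/mol on the mean; for 20% of them the estimate lies within two kcal/mol. This reaction's own estimate, made without it, is 29.1 kcal/mol. The calculation gives a barrier of 29.8 kcal/mol. Among the card's barriers this one lies inside the span that holds eight of ten. The estimate came out 0.7 kcal/mol too low, a miss smaller than the card's mean error of 4.5 kcal/mol. At the saddle point, for C1-C3 the card's middle eight tenths run from 2.11 Å to 2.17 Å, the card's estimate is 2.13 Å, the calculated length 2.14 Å. By how far its bonds have changed, this is a late transition state.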